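Notes to self on one ring closure in five versions. In `CC[C:6](C)=[N+:4]=[N-:1].C[C:8]#[C:2]C1OCCO1>>CC[C@:6]1(C)[N:4]=[N:1][C:2](C2OCCO2)=[C:8]1C` two bonds have to be made, C6-C8 and N1-C2. In the drawing C6-N4 drops to a single bond, and the triple bond C8-C2 ends up as a double bond in the product. The product ring holds C6, N4, N1, C2 and C8. At the transition state the reacting atoms form a ring of five atoms in every member.

One partner stays the same throughout: `CC[C:6](C)=[N+:4]=[N-:1]`, where C6 bears an ethyl and a methyl group, N4 is attached to C6, and N1 is the terminal atom. The other partner carries the triple bond, and there the group on C2 is what varies. The five versions of it, in the order I will keep: `C[C:8]#[C:2]C1OCCO1` for 1,3-dioxolan-2-yl, `C[C:8]#[C:2]c1cccnc1` for 3-pyridyl, `C[C:8]#[C:2]COC(C)=O` for acetoxymethyl, `C[C:8]#[C:2]c1ccccn1` for 2-pyridyl and `C[C:8]#[C:2]c1ccoc1` for 3-furyl. The varying group is bonded directly to C2, the atom that takes up N1. C8, the atom that takes up C6, carries a methyl group in all five.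

Sorting by the atom bound to C2 gives two groups. In the 1,3-dioxolan-2-yl and acetoxymethyl members that atom is a saturated carbon. In the 3-pyridyl, 2-pyridyl and 3-furyl members it is a carbon of a ring drawn with double bonds. Inside the saturated pair, the carbon of 1,3-dioxolan-2-yl carries two ring oxygens, and the carbon of acetoxymethyl is a methylene carrying the ester oxygen. Inside the ring group, 2-pyridyl has its ring nitrogen directly beside the attached carbon, and 3-pyridyl has one carbon in between. The 3-furyl group has that same one-carbon spacing to its ring oxygen, in a five-membered ring where the pyridyl groups have six-membered ones.

Open questions: how high is the climb for each member, what do the transition states look like, and which other quantity changes along with the barrier?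

Convention for everything below: the level is ωB97M-V/def2-TZVP//B3LYP-D3(BJ)/def2-SVP in the gas phase, the energies are given in electronic energy and a barrier is counted from the complex of the two partners, unless something else is named.

Take the 1,3-dioxolan-2-yl and 3-pyridyl members side by side in the calculation: the barrier in electronic energy above the complex of the two partners at ωB97M-V/def2-TZVP//B3LYP-D3(BJ)/def2-SVP in the gas phase for the 3-pyridyl member, 18.6 kcal/mol, is higher than that for the 1,3-dioxolan-2-yl member, 17.2 kcal/mol. The next pair to set together is acetoxymethyl and 2-pyridyl: the barrier in electronic energy above the complex of the two partners at ωB97M-V/def2-TZVP//B3LYP-D3(BJ)/def2-SVP in the gas phase for the acetoxymethyl member, 16.8 kcal/mol, and that for the 2-pyridyl member, 17.6 kcal/mol, are about the same. The calculation has the remaining member at a barrier for the 3-furyl member of 19.2 kcal/mol in electronic energy above the complex of the two partners at ωB97M-V/def2-TZVP//B3LYP-D3(BJ)/def2-SVP in the gas phase. The five barriers cover a range of 2.4 kcal/mol between the lowest and the highest value of the barrier in electronic energy above the complex of the two partners at ωB97M-V/def2-TZVP//B3LYP-D3(BJ)/def2-SVP in the gas phase in the series.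

On to the transition states, with a note on the quantities: the bond orders are of Wiberg's kind, in the IAO basis and the charges are IAO charges, at B3LYP-D3(BJ)/def2-SVP. Where on the path do these saddle points stand? The transition state is early in all five members. And how far have the two new bonds come there? The two forming bonds have made 24% of their change in bond order on average at the transition state of the acetoxymethyl member, and the two forming bonds have made 25% of their change in bond order on average at the transition state of the 2-pyridyl member.

Now one quantity at a time. How long is the C6-C8 contact at the saddle point? The optimised structures have C6-C8 measuring 2.33 Å at the transition state of the 1,3-dioxolan-2-yl member, C6-C8 measuring 2.29 Å at the transition state of the 3-pyridyl member and C6-C8 measuring 2.30 Å at the transition state of the acetoxymethyl member. Beside these stand C6-C8 measuring 2.24 Å at the transition state of the 2-pyridyl member and C6-C8 measuring 2.31 Å at the transition state of the 3-furyl member.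

How evenly do the two forming bonds change? The calculation assigns a synchronicity of 0.91 at the transition state of the 1,3-dioxolan-2-yl member, a synchronicity of 0.84 at the transition state of the 3-pyridyl member and a synchronicity of 0.87 at the transition state of the acetoxymethyl member. Then come a synchronicity of 0.75 at the transition state of the 2-pyridyl member and a synchronicity of 0.90 at the transition state of the 3-furyl member.

The varying group is attached at C2. What charge does that atom carry across the members? In rising order of the charge on C2 at the transition state: the 1,3-dioxolan-2-yl member, -0.13 e; the acetoxymethyl member, -0.10 e, and the 3-furyl member, -0.09 e, and the 3-pyridyl member, -0.09 e, and the 2-pyridyl member, -0.08 e, about the same.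

Last quantity on my list: the energy of the whole step, member by member. The calculation arrives at a reaction energy for the 1,3-dioxolan-2-yl member of -57.0 kcal/mol in electronic energy between the minima at the two ends of the path at ωB97M-V/def2-TZVP//B3LYP-D3(BJ)/def2-SVP in the gas phase. Beside it stands a reaction energy for the 3-pyridyl member of -55.0 kcal/mol in electronic energy between the minima at the two ends of the path at ωB97M-V/def2-TZVP//B3LYP-D3(BJ)/def2-SVP in the gas phase. Then comes a reaction energy for the acetoxymethyl member of -56.2 kcal/mol in electronic energy between the minima at the two ends of the path at ωB97M-V/def2-TZVP//B3LYP-D3(BJ)/def2-SVP in the gas phase. Next in my order is a reaction energy for the 2-pyridyl member of -58.8 kcal/mol in electronic energy between the minima at the two ends of the path at ωB97M-V/def2-TZVP//B3LYP-D3(BJ)/def2-SVP in the gas phase. The remaining entry is a reaction energy for the 3-furyl member of -55.3 kcal/mol in electronic energy between the minima at the two ends of the path at ωB97M-V/def2-TZVP//B3LYP-D3(BJ)/def2-SVP in the gas phase.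

Does the reaction energy go along with the barrier here?

Among the five members, in every pair that differs in both, the lower barrier in electronic energy above the complex of the two partners at ωB97M-V/def2-TZVP//B3LYP-D3(BJ)/def2-SVP in the gas phase goes with the lower reaction energy between the minima at the two ends of the path; in one further pair the barrier differs though the reaction energy does not.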